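`C[C@@H:4]1[O:8][C:3](=O)[CH2:5][CH:9]=[C:6]1c1ccc(Cl)cc1`

A methyl group on C4 and a para-chlorophenyl group on the neighbouring C6 are the two substituents of the ring in `C[C@@H:4]1[O:8][C:3](=O)[CH2:5][CH:9]=[C:6]1c1ccc(Cl)cc1>>C/[CH:4]=[C:6](/c1ccc(Cl)cc1)[CH:9]=[CH2:5].O=[C:3]=[O:8]`. The step drawn here, read from left to right, is a retro-hetero-Diels-Alder loss of carbon dioxide from a 3,6-dihydro-2-pyranone to a diene.

What is the reactant? It is a six-membered ring with the atoms in the drawn order O8, C3, C5, C9, C6, C4. C3 is the carbonyl carbon, bonded to O8 and to an exocyclic oxygen, and O8 links it to C4. C5 is a methylene group between C3 and C9. C9 bears one hydrogen and is double-bonded to C6. C4 is a stereocentre, bearing its methyl group and one hydrogen.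

What are the products? One is an open-chain diene with C5, C9, C6 and C4 in a row, C5 being its terminal methylene end. Across the double bond between C4 and C6, the methyl group stands trans to the para-chlorophenyl group. The other product is carbon dioxide, made of C3, O8 and the carbonyl oxygen.

Which bonds are cut? C5-C3 breaks and C4-O8 breaks: two bonds, both in the ring.

What becomes of the bonds that remain? C5-C9 rises to a double bond and C6-C4 rises to a double bond. C9-C6 drops to a single bond. O8-C3 rises to a double bond. The stereocentre at C4 is lost.

One level serves throughout, B3LYP-D3(BJ)/def2-SVP, and the energies are electronic; nothing was optimised in a solvent model: the gas-phase geometries are kept, and the energy in such a model is computed on them as they are; barriers are heights above the reactant at its lowest located minimum. For this step the calculation gives a barrier of 44.8 kcal/mol in the gas phase and of 43.0 kcal/mol in a conductor-like polarizable continuum model of acetonitrile; that makes a shift of -1.8 kcal/mol. Looking at all 493 counted steps of this class, the shift of the barrier has -2.4 kcal/mol as its median and -4.2 kcal/mol to -0.8 kcal/mol as the span of eight in ten; this step is one of the counted; it lies within that span. For a further step that belongs to this class, the barrier in the gas phase less 2.4 kcal/mol serves as the estimate of the one in the conductor-like model of acetonitrile, the margin being 1.8 kcal/mol, the farthest that the span runs from its median; the margin is on the shift alone, not on how true the continuum model is; with 1.8 kcal/mol of margin on 2.4 kcal/mol, eight cases of ten share the sign of the shift, while its size runs from -4.2 kcal/mol to -0.8 kcal/mol. On the present step 44.8 kcal/mol less 2.4 kcal/mol comes out at 42.4 kcal/mol; the barrier computed in the conductor-like model of acetonitrile is 43.0 kcal/mol, and that leaves 0.6 kcal/mol, inside the margin; had nothing been taken off, 1.8 kcal/mol would lie between the two.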